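Let us start from what is drawn. The reactant is `O[C@H]1C[C@]2(CN2)C1`, with labels `O[C@H]1C[C@]2(C1)[NH:5][CH2:3]2`. A three-membered ring holds the nitrogen N5, the carbon C3 and a spiro carbon, and that spiro carbon is also a member of a four-membered carbon ring. The hydroxyl group sits on the carbon of the four-membered ring opposite the spiro centre, so it is not bonded to any reacting atom. C3 carries H3, and N5 carries a hydrogen of its own. C3 and N5 are bonded to each other.

The product is `O[C@H]1C[C@]2([CH-:3][NH2+:5]2)C1`. Here N5 is drawn with a positive formal charge and two hydrogens, and C3 with a negative formal charge. Two bonds change: C3-H3 breaks and N5-H3 forms. The same hydrogen serves both, and C3, N5 and H3 make up a ring of three atoms at the transition state.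

What would one expect from the drawing alone? The forecaster reasoned that the hydrogen has to bridge two atoms that are already bonded, and that the poor overlap in such a tight triangle should be costly. It reasoned that the separated charges of the product have nothing next to them to stabilise them, so the product should lie high. The forecaster concluded that the transition state would therefore be late, with the hydrogen expected to be largely detached from C3. The forecaster inferred that C3-H3 would change before N5-H3. It expected no intermediate, and it pictured a continuous climb through a single saddle.

Now we walk along the path, and we need our conventions on the board. For the energies, the level is B3LYP-D3(BJ)/def2-SVP in the gas phase and the energies are given in electronic energy, unless something else is named; a barrier is counted from the minimum at the reactant end of the path. For the bonds, the bond orders are of Wiberg's kind, in the IAO basis.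

We look at the triangle on the way up and ask where H3 stands between its two partners. 29% into the stretch of the path in which the bonds change, the electronic energy at B3LYP-D3(BJ)/def2-SVP in the gas phase stands at 60.3 kcal/mol above the minimum at the reactant end of the path; N5-H3 is 1.39 Å long (bond order 0.24), C3-H3 is 1.21 Å long (0.68).

Where is the top? The calculation gives a barrier of 66.3 kcal/mol in electronic energy above the minimum at the reactant end of the path at B3LYP-D3(BJ)/def2-SVP in the gas phase. Beside it, on the same geometries, the calculation gives a barrier of 65.5 kcal/mol in electronic energy above the minimum at the reactant end of the path at ωB97M-V/def2-TZVP//B3LYP-D3(BJ)/def2-SVP in the gas phase. On the height, the blind forecast of 70.0 kcal/mol for the barrier in electronic energy above the minimum at the reactant end of the path at B3LYP-D3(BJ)/def2-SVP in the gas phase came out 3.7 kcal/mol too high.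

And where on the stretch does that saddle sit? According to the calculation, the transition state lies at 51% of the stretch of the path in which the bonds change. On its position, the blind forecast that the transition state would be late does not hold: judged by how far the bond changes have come, the transition state is central.

Next we look beyond the saddle, at the same two distances around H3 and at the energy that remains there. 78% into the stretch of the path in which the bonds change, the electronic energy at B3LYP-D3(BJ)/def2-SVP in the gas phase stands at 62.7 kcal/mol above the minimum at the reactant end of the path; N5-H3 is 1.05 Å long (bond order 0.76), C3-H3 is 1.67 Å long (0.13).

How do the two bonds share the stretch? The calculation finds that C3-H3 reaches half of its change at 45% of the stretch of the path in which the bonds change, and that N5-H3 reaches half of its change at 47% of that stretch. On the sequence, the blind forecast that C3-H3 would change before N5-H3 along the path stays open: the calculation does not settle it.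

That leaves the question of how many stages the path has. On that, the forecast that the path would run in one stage holds: along the path the bonds change in one stage.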